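`[CH:1]#[N+:9][CH2-:4].c1ccc(CC[C:5]#[CH:7])cc1>>c1ccc(CC[C:5]2=[CH:7][CH2:4][N:9]=[CH:1]2)cc1`

`[CH:1]#[N+:9][CH2-:4].COC(=O)OC[C:5]#[CH:7]>>COC(=O)OC[C:5]1=[CH:7][CH2:4][N:9]=[CH:1]1`

The two reactions drawn here belong to one class: read from left to right, each is a 1,3-dipolar cycloaddition of a nitrile ylide to an alkyne.

The single change between the two structures is the group on the methylene carbon bound to C5 of the alkyne: a benzyl group in the benzyl member, and a methoxycarbonyloxy group, attached through oxygen, in the methoxycarbonyloxy member. This group stands on no reacting atom; it sits on the atom next to C5, and C5 is an atom that gains a bond. The nitrile ylide is an open chain of three heavy atoms: C1 is a carbon with one hydrogen, triple-bonded to N9, which carries the formal positive charge, and C4 is a methylene end with the formal negative charge. The alkyne is terminal: C7 bears one hydrogen, and C5 bears the substituted methylene. In both members two bonds form, C1-C5 and C4-C7, so the two ends of the ylide join the two alkyne carbons; no bond breaks as drawn. C5-C7, triple in the alkyne, is a double bond in the product, as is C1-N9, triple in the ylide. Each product holds a five-membered ring of four carbons and one nitrogen, with one carbon-carbon double bond, one carbon-nitrogen double bond and one ring methylene. The side chain remains on C5, now a ring atom.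

The energies at both levels rest on the geometries optimised at B3LYP-D3(BJ)/def2-SVP; the numbers compared are electronic energies in the gas phase; which barrier is the lower is said only for gaps over 1.0 kcal/mol; a barrier means, for both members, the height above the separated molecules. The benzyl member comes to a barrier of 5.4 kcal/mol at B3LYP-D3(BJ)/def2-SVP, the methoxycarbonyloxy member to one of 3.6 kcal/mol: the two lie 1.8 kcal/mol apart, and the methoxycarbonyloxy member has the lower barrier. For the benzyl member the barrier at B3LYP-D3(BJ)/def2-TZVP is 7.3 kcal/mol, for the methoxycarbonyloxy member it is 4.9 kcal/mol; the methoxycarbonyloxy member's is the lower by 2.4 kcal/mol. Between B3LYP-D3(BJ)/def2-SVP and B3LYP-D3(BJ)/def2-TZVP the two barriers move by +1.9 kcal/mol (the benzyl member) and +1.3 kcal/mol (the methoxycarbonyloxy member); the gap between the two, counted as the methoxycarbonyloxy member's barrier less the benzyl member's, changes from -1.8 kcal/mol to -2.4 kcal/mol, by 0.6 kcal/mol. Taking the counted pairs of the class together, 136 pairs of 153 reactions, a single barrier moves by a median of 1.6 kcal/mol, the gap of a pair by a median of 0.3 kcal/mol, signs left aside; eight of ten gaps stay within 0.6 kcal/mol; 99 of the pairs have a gap that is called at B3LYP-D3(BJ)/def2-SVP: at B3LYP-D3(BJ)/def2-TZVP the order is kept in 87 of these, turned round in none and too close to call in 12; this pair is among those counted. With a further pair of the class in view, carry the gap over from B3LYP-D3(BJ)/def2-SVP to B3LYP-D3(BJ)/def2-TZVP unchanged and allow 0.6 kcal/mol, which covers eight cases of ten; a single barrier is another matter: its median move, 1.6 kcal/mol, is at least twice the gap's, 0.3 kcal/mol; what is counted is what the change of level does to a pair's gap, not the error of either level. For this pair the gap's move is 0.6 kcal/mol: within the 0.6 kcal/mol that covers eight cases of ten; the order of the two holds, with the methoxycarbonyloxy member the lower at B3LYP-D3(BJ)/def2-SVP as at B3LYP-D3(BJ)/def2-TZVP.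

How often such an estimate holds was counted on some computed cases of the class; for further cases it may hold less often.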